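What has to happen to the bonds in `[H]/N=C1\C/[C:3](=N\[H])[O:1][CH:2]1[O:7]C>>[H]/N=C(\C/[C:3](=N\[H])[O:7]C)[CH:2]=[O:1]`?

C3-O7 has to form, C3-O1 and C2-O7 have to break, and C2-O1 rises to a double bond. Its class: steps of two public data sets, computed anew, in which bonds between the same elements form, break and change their order in the same pattern.

Let us read the reactant slowly, going round its ring. It is a five-membered ring of four carbons and one oxygen, and that oxygen is O1, bonded to both C3 and C2. C3 carries a double bond to an imino nitrogen, which bears a hydrogen, and its third bond runs to the methylene carbon of the ring. That methylene carbon is joined to a ring carbon bearing a second imino group, and this carbon is bonded to C2, which completes the ring. C2 bears one hydrogen and two oxygens: O1 in the ring and O7 outside it. O7 carries a methyl group, so a methoxy group stands on C2. C3 has one oxygen neighbour and C2 has two. Every atom is formally neutral on both sides of the reaction.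

In the step, O7 keeps its methyl group and changes carbon partner, from C2 to C3, while O1 gives up C3 and stays on C2. At the saddle point the reacting atoms C3, O1, C2 and O7 form a ring of four atoms.

The product is an open chain. C2 now bears its hydrogen and a double bond to O1, an aldehyde group, and C3 bears the methoxy group through O7, beside its imino group and the methylene carbon.

Geometries from B3LYP-D3(BJ)/def2-SVP; on them electronic energies in the gas phase, barriers from the minimum at the reactant end of the path. 63.4 kcal/mol at B3LYP/def2-SVP, 61.8 kcal/mol at B3LYP-D3(BJ)/def2-SVP: this step's barrier moves by -1.6 kcal/mol between the two. For that change the class's median is -0.7 kcal/mol over 112 steps computed alike; eight of ten lie between -1.5 kcal/mol and -0.1 kcal/mol; this step lies under the lower end of that span. The barrier at B3LYP/def2-SVP with the class's median added came within 0.8 kcal/mol of the barrier at B3LYP-D3(BJ)/def2-SVP in eight of ten or more of these steps: allow for as much on a next step of the class. On this step itself 63.4 kcal/mol with the median added gives 62.7 kcal/mol, 0.9 kcal/mol from the 61.8 kcal/mol at B3LYP-D3(BJ)/def2-SVP: outside that allowance; without the median added the miss is 1.6 kcal/mol; this step is one of the 112 steps counted.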